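A: Here is the step as drawn: `Cc1cc(/C=C2/CC[N@@H+:9]([C@@:1](Oc3ccccc3)(OC(C)(C)C)[O-:11])C2)on1.c1[nH:7][c:8](ccc1)=[O:5]>>C(=C1\CC[N:9]([C@@:1](OC(C)(C)C)([OH:11])Oc2ccccc2)C1)/c1onc(C)c1.c1[c:8]([n:7]ccc1)[OH:5]`. The forecaster thought of the pyridone as a shuttle with two working sites. N7 would hand H7 to O11 and O5 would take H9 from N9.

B: The step is a proton relay via 2-pyridone which converts a zwitterionic tetrahedral adduct into the neutral form. What did the forecaster make of the energy of such a step?

A: The forecaster reasoned that in the gas phase only proximity would stabilise the separated charges. It reasoned that the reactant would be a high-lying, shallow minimum and that the step would be strongly downhill.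

B: And the price of turning the pyridone into its hydroxy tautomer?

A: The forecaster judged that price to be small beside the gain from neutralising the charges. It concluded that such a step should have an early, low barrier. It also expected the zero-point loss of the stretching modes to trim the barrier further.

B: Would the two protons move evenly?

A: The forecaster reasoned that they would not. It judged the alkoxide oxygen O11 to be the strongest base present. It expected O11 to pull H7 away from N7 even in the reactant. It reasoned that losing H7 would make O5 much more basic. H9 should then follow with no separate intermediate. It pictured N7-H7 stretched at the saddle point and H9 closer to N9.

B: Then let us have the calculation.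

A: To begin with the conventions, barriers count from the reactant-side minimum, as gas-phase free energy (low modes treated after Grimme, 298 K, 1 atm); at the start of the path the molecules form one complex. OrbMol v2 (a neural network potential) yielded both geometries and energies.

B: How high is the saddle point?

A: The calculation yields a barrier of 2.6 kcal/mol. The blind forecast of 3.0 kcal/mol for the barrier lay 0.4 kcal/mol too high. The barrier counts from one arrangement and conformer of the partners, and a lower one may exist.

B: And the balance between the two sides?

A: The step comes out with a reaction energy that comes to -0.8 kcal/mol between the two end minima, the products lying together as one complex. At this level, and between these minima, the step is less downhill than the forecaster expected.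

B: Now the bonds, one atom pair after the other. What do the numbers for them stand for?

A: For the orders, the Wiberg bond orders come from GFN2-xTB. Take the alkoxide oxygen. The transition state shows an O11-H7 distance of 1.14 Å at the saddle point and an O11-H7 bond order of 0.52. In the product there is an O11-H7 distance of 0.99 Å at the path's end. Beside it, the saddle point has a C1-O11 bond order of 1.12 in the transition structure.

B: What about the ammonium nitrogen?

A: The reactant has an N9-H9 distance of 1.05 Å in the path's first minimum, and the saddle point has N9-H9 at 1.12 Å in the transition structure. That same structure carries an N9-H9 bond order of 0.66.

B: Now the pyridone nitrogen.

A: The reactant has N7-H7 measuring 1.05 Å at the start of the path, and the saddle point has N7-H7 of length 1.36 Å at the saddle. The guess of 1.35 Å for N7-H7 came out 0.01 Å too short. The optimised structure also carries an N7-H7 bond order of 0.35.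

B: That leaves the pyridone oxygen, O5.

A: The saddle point has an O5-C8 bond order of 1.37 and an H9-O5 bond order of 0.23. The product has an H9-O5 length of 1.00 Å at the product end of the path, and the saddle point has an H9-O5 length of 1.43 Å at the transition state. The guess of 1.50 Å for H9-O5 came out 0.07 Å too long. The potential aims to copy ωB97M-V in def2-TZVPD. A fit to DFT on steps of this kind lowered the energy of the saddle point by three tenths of a kcal/mol.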